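`C1CC[S:8]C1.C1CC1[C:7](=[O:1])[O:4][OH:2]`

The sulfide partner is a saturated five-membered ring with one sulfur atom, and the other partner carries a cyclopropyl group on a carbonyl carbon. S8 stands between two methylene carbons. C7 bears that cyclopropyl group, the doubly bonded O1 and O4; O4 is joined to O2, and O2 carries H2. The step as drawn is `C1CC[S:8]C1.C1CC1[C:7](=[O:1])[O:4][OH:2]>>C1CC[S:8](=[O:2])C1.C1CC1[C:7]([OH:1])=[O:4]`. As drawn, from left to right, this step is an oxidation of a sulfide or thiophene at sulfur by a peracid. On the drawing S8-O2 and H2-O1 form, while O2-H2 and O2-O4 break. C7-O1 drops to a single bond and O4-C7 rises to a double bond.

The forecaster reasoned that S8 would attack O2 easily and that the cyclopropyl group would neither strongly activate nor deactivate the peracid; the barrier should then be that of a simple sulfide. The forecaster reasoned that electron flow from S8 into the antibonding orbital of O2-O4 would drive the step. H2 should stay on O2 until the oxygen transfer was over, and it should then pass to O1. The forecaster concluded that O2-O4 would change before H2-O1. The forecaster judged that the transition state would be central. The forecaster thought that the proton transfer would trail the oxygen transfer with no intermediate, and it concluded that the path would run in two stages.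

The level is B3LYP-D3(BJ)/def2-SVP in the gas phase and the energies are given in electronic energy, unless something else is named; a barrier is counted from the complex of the two partners. The bond orders are of Wiberg's kind, in the IAO basis and the charges are IAO charges. The atoms to watch along the path are S8, O2 and H2. At 1% of the stretch of the path in which the bonds change the electronic energy at B3LYP-D3(BJ)/def2-SVP in the gas phase is 7.6 kcal/mol above the complex of the two partners, with S8-O2 at 2.56 Å (bond order 0.09), H2-O1 at 1.80 Å (0.08), O2-H2 at 0.99 Å (0.76), O2-O4 at 1.48 Å (0.89).

Where along the stretch does the transition state lie? The transition state comes at 39% of the stretch of the path in which the bonds change. The blind forecast that the transition state would be central does not hold: judged by how far the bond changes have come at the transition state, 27% on average (under 40% early, over 60% late), the transition state is early; the per cent of the stretch says where it lies on the way, which is another measure. The climb to it comes out as a barrier in electronic energy above the complex of the two partners at ωB97M-V/def2-TZVP//B3LYP-D3(BJ)/def2-SVP in the gas phase that comes to 20.4 kcal/mol. Beside it stands a barrier in electronic energy above the complex of the two partners at B3LYP-D3(BJ)/def2-SVP in the gas phase that comes to 13.5 kcal/mol. The blind forecast of 19.0 kcal/mol for the barrier in electronic energy above the complex of the two partners at B3LYP-D3(BJ)/def2-SVP in the gas phase lies 5.5 kcal/mol over the calculated value.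

In what order do the bonds change? The blind forecast that O2-O4 would change before H2-O1 along the path holds: along the path H2-O1 lags behind O2-O4. O2-O4 reaches half of its change at 41% of the stretch of the path in which the bonds change. For the proton, H2-O1 reaches half of its change at 88% of that stretch, and O2-H2 reaches half of its change at 91% of that stretch. Along the path H2-O1 and O2-H2 change together.

How many stages does the path have? The blind forecast that the path would run in two stages does not hold: the path has a single stage.

Turn now to H2 and its two oxygen neighbours, O2 and O1. At 74% of the stretch of the path in which the bonds change the electronic energy at B3LYP-D3(BJ)/def2-SVP in the gas phase is 6.1 kcal/mol above the complex of the two partners, with S8-O2 at 1.80 Å (bond order 0.82), H2-O1 at 1.56 Å (0.22), O2-H2 at 1.06 Å (0.64), O2-O4 at 2.17 Å (0.15). The point at 74% of that stretch is not the path's end: its energy stands 46.2 kcal/mol above the minimum at the product end of the path. The step has a reaction energy of -40.1 kcal/mol in electronic energy between the minima at the two ends of the path at B3LYP-D3(BJ)/def2-SVP in the gas phase. Oxidised sulfur needs a larger basis than def2-SVP. B3LYP-D3(BJ)/def2-SVP puts this step's reaction energy too high: on the same geometries ωB97M-V/def2-TZVP gives -51.0 kcal/mol.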